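`CCC(=O)[C:9]1=[C:2](C(=O)OC)[C@H:1]2O[C@@H:3]1[CH:8]=[CH:4]2`

C9 carries a propanoyl ketone, C2 carries a methyl ester, and those two carbons share the ring double bond in `CCC(=O)[C:9]1=[C:2](C(=O)OC)[C@H:1]2O[C@@H:3]1[CH:8]=[CH:4]2>>CCC(=O)[C:9]#[C:2]C(=O)OC.o1[cH:1][cH:4][cH:8][cH:3]1`. Next to them sit the two bridgeheads: C1 is bonded to C2, C3 is bonded to C9, and each bridgehead carries one hydrogen. Six carbons make up the ring, and the oxygen spans it from C1 to C3. On the far side of the ring stands a plain double bond between C4 and C8, with C4 attached to C1 and C8 attached to C3.

The step drawn here, read from left to right, is a retro-Diels-Alder loss of an alkyne from a 7-oxanorbornadiene to a furan.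

Reading the two sides against each other, C1-C2 breaks and C3-C9 breaks. C9 and C2 leave as one molecule, and C9-C2 rises to a triple bond, with the ketone and the ester at its two ends. The five ring atoms left behind are C1, C4, C8, C3 and the oxygen. In that furan, C1-C4 rises to a double bond, C8-C3 rises to a double bond, and C4-C8 drops to a single bond. How high is the saddle point for this step, how far does that number differ from level to level, and what does the reaction energy come to?

The saddle point and the minima on both sides were optimised at B3LYP-D3(BJ)/def2-SVP, and every other level here is a single point on those geometries. Energies are given in electronic energy at B3LYP-D3(BJ)/def2-SVP in the gas phase, unless something else is named, and a barrier is counted from the reactant at its lowest located minimum. Take the three other levels one at a time, and read first what each does to the barrier. To begin, going from B3LYP-D3(BJ)/def2-SVP to M06-2X/def2-TZVP//B3LYP-D3(BJ)/def2-SVP, in electronic energy in the gas phase, raises the barrier, counted from the reactant at its lowest located minimum, by 2.1 kcal/mol. Keeping the same basis set and taking another method, going from B3LYP-D3(BJ)/def2-SVP to PBE0-D3(BJ)/def2-TZVP//B3LYP-D3(BJ)/def2-SVP, in electronic energy in the gas phase, raises the barrier, counted from the reactant at its lowest located minimum, by 3.5 kcal/mol. With a basis set from another family, going from B3LYP-D3(BJ)/def2-SVP to ωB97X-D/6-311+G(d,p)//B3LYP-D3(BJ)/def2-SVP, in electronic energy in the gas phase, raises the barrier, counted from the reactant at its lowest located minimum, by 5.6 kcal/mol.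

Now to the height of the saddle point itself, level by level. On the geometries optimised at B3LYP-D3(BJ)/def2-SVP, the saddle point's and those of the minima on both sides, the barrier in electronic energy above the reactant at its lowest located minimum in the gas phase comes to 34.7 kcal/mol at B3LYP-D3(BJ)/def2-SVP, 36.8 kcal/mol at M06-2X/def2-TZVP, 38.2 kcal/mol at PBE0-D3(BJ)/def2-TZVP and 40.3 kcal/mol at ωB97X-D/6-311+G(d,p).

The remaining question concerns the two ends of the step: the reactant on one side, the separated alkyne and furan on the other. Each level has its own figure, taken in the same order. Beginning from the geometry's own level, the step carries a reaction energy in electronic energy between the separate, relaxed molecules of the two sides at B3LYP-D3(BJ)/def2-SVP in the gas phase that comes to 21.8 kcal/mol. The next level in the order has a reaction energy in electronic energy between the separate, relaxed molecules of the two sides at M06-2X/def2-TZVP//B3LYP-D3(BJ)/def2-SVP in the gas phase that comes to 18.4 kcal/mol. Then comes a reaction energy in electronic energy between the separate, relaxed molecules of the two sides at PBE0-D3(BJ)/def2-TZVP//B3LYP-D3(BJ)/def2-SVP in the gas phase that comes to 25.7 kcal/mol. The last of the four has a reaction energy in electronic energy between the separate, relaxed molecules of the two sides at ωB97X-D/6-311+G(d,p)//B3LYP-D3(BJ)/def2-SVP in the gas phase that comes to 23.0 kcal/mol.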